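Student: How near can somebody come to the barrier and the saddle-point geometry of this hydrogen shift from the drawings alone?

Let us begin with what the forecaster had in hand. It saw the reactant `C/[C:2](O)=[C:5](/N)[CH:4]=O` and the product `C[CH:2](O)[C:5](N)=[C:4]=O`, the list of bonds that change, the method and the medium. It saw no energy, no length and no bond order from the calculation.

The drawings themselves say this. H4 starts on the formyl carbon C4 and ends on C2, the carbon that bears the hydroxyl and the methyl group. C5, which carries the amino group, lies between the two. C4-H4 breaks and C2-H4 forms. C2-C5 drops to a single bond, and C5-C4 rises to a double bond, so that C4 ends up doubly bonded both to C5 and to its oxygen. The reacting atoms C2, C5, C4 and H4 make a ring of four atoms.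

From that ring the forecaster reasoned toward a very high barrier. It argued that the hydrogen would have to bridge C2 and C4 across C5 and stay distant from both carbons at once. It also judged that the orbital topology of a shift of this kind should be poor, and that no polar substituent could cure that. The forecaster thought that the hydroxyl and amino groups might lend the migrating hydrogen some hydride-like character, which it expected to help only slightly. It reasoned further that the reactant's conjugation would be lost on the way, which should raise the barrier again. For the geometry, the forecaster pictured the hydrogen close to midway between the two carbons, with both partial bonds long. It expected the forming bond to be the somewhat shorter of the two and the breaking bond the somewhat longer. The look of the transition state was guessed as central.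

Now to the calculation, geometry before energy. The optimised saddle point has a single imaginary frequency of 1236i cm-1, and along the path the bonds change in one stage. In the reactant minimum the formyl hydrogen sits with C4-H4 at 1.12 Å at the reactant end of the path. At the saddle point the new contact appears as C2-H4 at 1.53 Å at the transition state. On that distance, the forecast of 1.42 Å for C2-H4 came out 0.11 Å too short, which counts as a hit. The bond that is being given up shows C4-H4 at 1.42 Å. The forecast of 1.46 Å for C4-H4 came out 0.04 Å too long, which counts as a hit. The guess that the forming bond would be the shorter of the two did not hold, however: C2-H4 is the longer.

How far have the two bonds come at that point? A convention is needed for the answer: by bond order is meant the Wiberg bond order in the IAO basis, by charge the IAO charge, at B3LYP-D3(BJ)/def2-SVP. The hydrogen is tied to its two carbons with a bond order of 0.38 for C2-H4 at the transition state and a bond order of 0.44 for C4-H4. The carbon frame shows a bond order of 1.42 for C5-C4 and a bond order of 1.09 for C2-C5. Counted as progress, on average the two forming and breaking bonds stand at 46% of their change in bond order. As for the place of the saddle point along the path, the blind forecast that the transition state would be central holds: the transition state is central.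

Last comes the energy, and again a convention stands in front: unless something else is named, an energy here is an electronic energy at ωB97M-V/def2-TZVP on geometries from B3LYP-D3(BJ)/def2-SVP in the gas phase, and a barrier is counted from the minimum at the reactant end of the path. The climb to the ring of four atoms is a barrier in electronic energy above the minimum at the reactant end of the path at ωB97M-V/def2-TZVP//B3LYP-D3(BJ)/def2-SVP in the gas phase that comes to 66.6 kcal/mol. Set against this value, the blind forecast of 68.0 kcal/mol for the barrier in electronic energy above the minimum at the reactant end of the path at ωB97M-V/def2-TZVP//B3LYP-D3(BJ)/def2-SVP in the gas phase came out 1.4 kcal/mol too high, which counts as a hit.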